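The step to assess is `C1C[N+:6]([O-:7])=[CH:1]C1.C[C:5](C(F)(F)F)=[CH2:8]>>C[C@@:5]1(C(F)(F)F)[O:7][N:6]2CCC[C@H:1]2[CH2:8]1`: how high is its barrier, and what does that figure depend on?

Start with what the drawing shows. In the left-hand molecule, C1 carries one hydrogen and is double-bonded to N6. N6 bears the positive formal charge and also carries O7, which bears the negative one. C1 and N6 both belong to a five-membered ring, whose remaining three atoms are methylene carbons. In the alkene, C8 is a plain methylene end, while C5 carries a methyl group and the trifluoromethyl group.

The step drawn here, read from left to right, is a 1,3-dipolar cycloaddition of a nitrone to an alkene.

C1-C8 forms, joining the ring carbon to the methylene end. O7-C5 forms, joining the oxygen to the carbon with the two groups. C1-N6 drops to a single bond, and C8-C5 drops to a single bond as well.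

The forecaster reasoned that the trifluoromethyl group should draw electron density from the alkene and lower its unoccupied orbital. It expected this to speed attack by the electron-rich nitrone. The forecaster mistakenly thought that the locked geometry of the cyclic nitrone should raise the barrier, whereas that geometry generally makes cyclic nitrones more reactive than open-chain ones. The trifluoromethyl activation was expected to roughly compensate for that supposed rise in the barrier. For the energy of the whole step, the forecaster reasoned that turning two pi bonds into two sigma bonds should make the step exothermic. It expected the quaternary carbon carrying both groups to trim the gain.

Now for the energies. What follows is electronic energy at ωB97M-V/def2-TZVP on geometries from B3LYP-D3(BJ)/def2-SVP in the gas phase, with each barrier counted from the separated molecules, wherever nothing else is named. The calculation arrives at a barrier that comes to 11.3 kcal/mol in electronic energy above the separated molecules at ωB97M-V/def2-TZVP//B3LYP-D3(BJ)/def2-SVP in the gas phase. The blind forecast of 13.0 kcal/mol for the barrier in electronic energy above the separated molecules at ωB97M-V/def2-TZVP//B3LYP-D3(BJ)/def2-SVP in the gas phase lies 1.7 kcal/mol over the calculated value and counts as a hit.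

The answer depends first on the starting point of the count, which can also be the complex that the two partners form. That choice yields a barrier that comes to 15.6 kcal/mol in electronic energy above the complex of the two partners at ωB97M-V/def2-TZVP//B3LYP-D3(BJ)/def2-SVP in the gas phase. The distance between the two starting points can be stated at the level of the geometries. Counted from the complex of the two partners the barrier in electronic energy at B3LYP-D3(BJ)/def2-SVP in the gas phase is 6.8 kcal/mol higher than counted from the separated molecules. Keep basis-set superposition in mind: with a double-zeta basis, partners that sit close use each other's basis functions, so the complex and the saddle point both come out a few kcal/mol too low relative to the separated molecules.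

The answer depends next on the level of theory. One set of structures, the saddle point and the minima on both sides as optimised at B3LYP-D3(BJ)/def2-SVP, gives a barrier in electronic energy above the separated molecules in the gas phase of 5.6 kcal/mol at B3LYP-D3(BJ)/def2-SVP, 14.1 kcal/mol at B3LYP/6-31G(d), 5.8 kcal/mol at B3LYP-D3(BJ)/6-31G(d), 13.7 kcal/mol at ωB97X-D/def2-TZVP and 11.3 kcal/mol at ωB97M-V/def2-TZVP. Each of these values can also be read as a shift from the first one. For the plain functional in the first comparison, in electronic energy in the gas phase, the change from B3LYP-D3(BJ)/def2-SVP to B3LYP/6-31G(d)//B3LYP-D3(BJ)/def2-SVP raises the barrier, counted from the separated molecules, by 8.5 kcal/mol. The second comparison is this: in electronic energy in the gas phase, the change from B3LYP-D3(BJ)/def2-SVP to B3LYP-D3(BJ)/6-31G(d)//B3LYP-D3(BJ)/def2-SVP moves the barrier, counted from the separated molecules, by 0.2 kcal/mol: the two values count as about the same. The third reads as follows: in electronic energy in the gas phase, the change from B3LYP-D3(BJ)/def2-SVP to ωB97X-D/def2-TZVP//B3LYP-D3(BJ)/def2-SVP raises the barrier, counted from the separated molecules, by 8.1 kcal/mol.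

The medium comes last, with four continuum settings in two pairs. For the first pair, at B3LYP-D3(BJ)/def2-SVP, in electronic energy, a conductor-like polarizable continuum model of acetonitrile in place of the gas phase raises the barrier, counted from the separated molecules, by 2.1 kcal/mol, and at B3LYP-D3(BJ)/def2-SVP, in electronic energy, the SMD (solvation model based on density) continuum model of acetonitrile in place of the gas phase raises the barrier, counted from the separated molecules, by 1.4 kcal/mol. For the second pair, at B3LYP-D3(BJ)/def2-SVP, in electronic energy, a conductor-like polarizable continuum model of toluene in place of the gas phase raises the barrier, counted from the separated molecules, by 1.2 kcal/mol, and at B3LYP-D3(BJ)/def2-SVP, in electronic energy, the SMD (solvation model based on density) continuum model of toluene in place of the gas phase raises the barrier, counted from the separated molecules, by 1.5 kcal/mol.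

That leaves the destination of the step, the bicyclic product. The path has a reaction energy of -30.2 kcal/mol in electronic energy between the minima at the two ends of the path at ωB97M-V/def2-TZVP//B3LYP-D3(BJ)/def2-SVP in the gas phase. It also has a reaction energy of -23.6 kcal/mol in electronic energy between the minima at the two ends of the path at B3LYP-D3(BJ)/def2-SVP in the gas phase. The two sides have a reaction energy of -35.1 kcal/mol in electronic energy between the separate, relaxed molecules of the two sides at ωB97M-V/def2-TZVP//B3LYP-D3(BJ)/def2-SVP in the gas phase. The blind forecast of -26.0 kcal/mol for the reaction energy in electronic energy between the separate, relaxed molecules of the two sides at ωB97M-V/def2-TZVP//B3LYP-D3(BJ)/def2-SVP in the gas phase lies 9.1 kcal/mol over the calculated value.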